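Start with the drawing. In `[CH2:8]=[CH:3][C@@H:2](c1cc(F)cc(F)c1)[N+:1](C)(C)[O-:7]` the nitrogen N1 carries two methyl groups and the oxygen O7, and its remaining bond runs to C2, which bears a 3,5-difluorophenyl ring and a vinyl group made up of C3 and C8. The ethyl member, `[CH2:8]=[CH:3][C@@H:2](CC)[N+:1](C)(C)[O-:7]`, is the same molecule with an ethyl group on C2 in place of the ring. Here is the reaction for the 3,5-difluorophenyl member: `C[N+:1](C)([C@H:2](c1cc(F)cc(F)c1)[CH:3]=[CH2:8])[O-:7]>>C[N:1](C)[O:7][CH2:8]/[CH:3]=[CH:2]/c1cc(F)cc(F)c1`. C8-O7 forms and C2-N1 breaks, while C3-C2 rises to a double bond and C8-C3 drops to a single bond. The one change sits on C2, an atom that loses a bond. N1 and its methyl groups, O7, C3 and C8 are the same in both members.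

The forecaster reasoned that a ring on C2 would conjugate with the double bond growing toward C3. It reasoned that a benzylic C2-N1 bond should also stretch more easily. The fluorines were expected to blunt that help somewhat. The ethyl group was expected to give only weak help and no conjugation. The forecaster concluded that the 3,5-difluorophenyl member would have the lower barrier; it also guessed a size for the gap.

Here the level is ωB97M-V/def2-TZVP//B3LYP-D3(BJ)/def2-SVP in the gas phase, energies are told in electronic energy and a barrier is measured from the reactant at its lowest located minimum, save where something else is named. The blind forecast that the 3,5-difluorophenyl member would have the lower barrier holds: the barrier in electronic energy above the reactant at its lowest located minimum at ωB97M-V/def2-TZVP//B3LYP-D3(BJ)/def2-SVP in the gas phase for the ethyl member, 21.1 kcal/mol, is higher than that for the 3,5-difluorophenyl member, 14.4 kcal/mol. Next, the margin: the blind forecast of 3.0 kcal/mol for the gap by which the 3,5-difluorophenyl member would lie below the other, both barriers taken in electronic energy above the reactant at its lowest located minimum at ωB97M-V/def2-TZVP//B3LYP-D3(BJ)/def2-SVP in the gas phase, came out 3.7 kcal/mol too small. Between the two members, the barrier in electronic energy above the reactant at its lowest located minimum at ωB97M-V/def2-TZVP//B3LYP-D3(BJ)/def2-SVP in the gas phase of the 3,5-difluorophenyl member lies 6.7 kcal/mol below that of the ethyl member.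

Now the transition states, looked at bond by bond. Bond orders are Wiberg bond orders in the IAO basis and charges are IAO charges, at B3LYP-D3(BJ)/def2-SVP. The group stands on C2. The bond to ask about next is C2-N1. C2-N1 at the transition state of the ethyl member, 2.13 Å, is longer than that bond at the transition state of the 3,5-difluorophenyl member, 1.96 Å. Then comes the forming bond at the other end of the reacting atoms: C8-O7 at the transition state of the 3,5-difluorophenyl member, 2.69 Å, is longer than that bond at the transition state of the ethyl member, 2.26 Å. Within each member the two bonds can be set against each other. At the transition state of the 3,5-difluorophenyl member, C2-N1 is further along than C8-O7, and at the transition state of the ethyl member, C2-N1 is further along than C8-O7. For the place along the path, the transition state of the 3,5-difluorophenyl member is early, and the transition state of the ethyl member is central. Where the step ends is the next thing to ask. The reaction energy in electronic energy between the reactant and the product, each at its lowest located minimum at ωB97M-V/def2-TZVP//B3LYP-D3(BJ)/def2-SVP in the gas phase for the ethyl member, -13.0 kcal/mol, is higher than that for the 3,5-difluorophenyl member, -14.6 kcal/mol.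

Now the charges on the reacting atoms. At the nitrogen, the charge on N1 at the transition state of the 3,5-difluorophenyl member, 0.25 e, is more positive than that at the transition state of the ethyl member, 0.17 e. At the terminal carbon, the charge on C8 at the transition state of the ethyl member, -0.20 e, is more positive than that at the transition state of the 3,5-difluorophenyl member, -0.24 e. At C2, the charge on C2 at the transition state of the ethyl member, -0.09 e, and that at the transition state of the 3,5-difluorophenyl member, -0.10 e, are about the same. At the oxygen, the charge on O7 at the transition state of the 3,5-difluorophenyl member, -0.53 e, is more negative than that at the transition state of the ethyl member, -0.49 e. Does the charge on O7 at the transition state go along with the barrier? In this pair the lower barrier in electronic energy above the reactant at its lowest located minimum at ωB97M-V/def2-TZVP//B3LYP-D3(BJ)/def2-SVP in the gas phase goes with the more negative charge on O7 at the transition state.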